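A: Take `C/[N:2]=[C:6](C)/[CH:7]=[C:1](/CC#N)[CH3:9]>>C[NH:2]/[C:6](C)=[CH:7]\[C:1](CC#N)=[CH2:9]`: H9-N2 has to form and H9-C9 has to break.

B: And the heavy atoms in between?

A: C9 is joined to C1, C1 to C7, C7 to C6 and C6 to N2, so H9 passes from one end of that chain to the other. As drawn, C9-C1 rises to a double bond and C7-C6 rises to a double bond, while C1-C7 drops to a single bond and C6-N2 drops to a single bond.

A: As drawn, from left to right, this step is a [1,5] sigmatropic shift of hydrogen from a methyl group, cis to the imine carbon and facing the lone pair of nitrogen, to the nitrogen of a 1-azadiene, giving a dienamine.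

B: Where was the geometry found?

A: The saddle point and the minima on both sides were optimised at B3LYP-D3(BJ)/def2-SVP, and every other level is a single point on those geometries.

B: Then two questions. How high is the barrier to moving H9 from C9 to N2 at the geometry's own level, and what does each other level give for this same saddle point?

A: Here the level is B3LYP-D3(BJ)/def2-SVP in the gas phase, energies are told in electronic energy and a barrier is measured from the minimum at the reactant end of the path, save where something else is named. The calculation finds a 23.0 kcal/mol barrier above the minimum at the reactant end of the path, in electronic energy at B3LYP-D3(BJ)/def2-SVP in the gas phase.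

B: And the single points?

A: The list opens with a 27.3 kcal/mol barrier above the minimum at the reactant end of the path, in electronic energy at B3LYP/6-31G(d)//B3LYP-D3(BJ)/def2-SVP in the gas phase. Next stands a 23.5 kcal/mol barrier above the minimum at the reactant end of the path, in electronic energy at B3LYP/def2-SVP//B3LYP-D3(BJ)/def2-SVP in the gas phase. Then comes a 24.9 kcal/mol barrier above the minimum at the reactant end of the path, in electronic energy at B3LYP-D3(BJ)/def2-TZVP//B3LYP-D3(BJ)/def2-SVP in the gas phase.

B: The remaining two levels?

A: One has a 26.7 kcal/mol barrier above the minimum at the reactant end of the path, in electronic energy at M06-2X/def2-TZVP//B3LYP-D3(BJ)/def2-SVP in the gas phase. The other has a 21.1 kcal/mol barrier above the minimum at the reactant end of the path, in electronic energy at PBE0-D3(BJ)/def2-SVP//B3LYP-D3(BJ)/def2-SVP in the gas phase.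

B: What separates the two ends of the path, `C/N=C(C)/C=C(\C)CC#N` and `C=C(/C=C(/C)NC)CC#N`?

A: The geometry's own level puts a 0.0 kcal/mol reaction energy between the minima at the two ends of the path, in electronic energy at B3LYP-D3(BJ)/def2-SVP in the gas phase between them. The first two single points give a 4.4 kcal/mol reaction energy between the minima at the two ends of the path, in electronic energy at B3LYP/6-31G(d)//B3LYP-D3(BJ)/def2-SVP in the gas phase and a 0.4 kcal/mol reaction energy between the minima at the two ends of the path, in electronic energy at B3LYP/def2-SVP//B3LYP-D3(BJ)/def2-SVP in the gas phase. Then comes a 0.1 kcal/mol reaction energy between the minima at the two ends of the path, in electronic energy at B3LYP-D3(BJ)/def2-TZVP//B3LYP-D3(BJ)/def2-SVP in the gas phase. The last two levels give a -0.1 kcal/mol reaction energy between the minima at the two ends of the path, in electronic energy at M06-2X/def2-TZVP//B3LYP-D3(BJ)/def2-SVP in the gas phase and a -0.5 kcal/mol reaction energy between the minima at the two ends of the path, in electronic energy at PBE0-D3(BJ)/def2-SVP//B3LYP-D3(BJ)/def2-SVP in the gas phase.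

B: Now set the barriers against the geometry's own level, in the same order.

A: With B3LYP-D3(BJ)/def2-SVP as the reference, B3LYP/6-31G(d)//B3LYP-D3(BJ)/def2-SVP gives a barrier, counted from the minimum at the reactant end of the path, that is 4.3 kcal/mol higher, in electronic energy in the gas phase.

B: What does the dispersion term do to the barrier?

A: At B3LYP-D3(BJ)/def2-SVP, in electronic energy, the D3(BJ) dispersion term moves the barrier, counted from the minimum at the reactant end of the path, by 0.5 kcal/mol: the two values count as about the same.

B: And B3LYP-D3(BJ)/def2-TZVP?

A: With B3LYP-D3(BJ)/def2-SVP as the reference, B3LYP-D3(BJ)/def2-TZVP//B3LYP-D3(BJ)/def2-SVP gives a barrier, counted from the minimum at the reactant end of the path, that is 1.9 kcal/mol higher, in electronic energy in the gas phase.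

B: The last two?

A: With B3LYP-D3(BJ)/def2-SVP as the reference, M06-2X/def2-TZVP//B3LYP-D3(BJ)/def2-SVP gives a barrier, counted from the minimum at the reactant end of the path, that is 3.7 kcal/mol higher, in electronic energy in the gas phase. With B3LYP-D3(BJ)/def2-SVP as the reference, PBE0-D3(BJ)/def2-SVP//B3LYP-D3(BJ)/def2-SVP gives a barrier, counted from the minimum at the reactant end of the path, that is 1.9 kcal/mol lower, in electronic energy in the gas phase.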